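`C/[N:6]=[N+:7](\C)[N-:4]C.[CH:5]#[CH:8]>>C[N:6]1[N:7](C)[N:4](C)[CH:8]=[CH:5]1`

`C/[N:6]=[N+:7](\C)[N-:4]c1ccccc1.[CH:5]#[CH:8]>>C[N:6]1[N:7](C)[N:4](c2ccccc2)[CH:8]=[CH:5]1`

The two reactions drawn here belong to one class: read from left to right, each is a 1,3-dipolar cycloaddition of an azimine to an alkyne.

Common to the methyl member and the phenyl member are the alkyne partner, ethyne, whose carbons are C5 and C8, and the three-nitrogen chain of the azimine. In that chain N6 carries a methyl group and is doubly bonded to N7. N7 carries a second methyl group and a formal positive charge, and it is singly bonded to N4, which carries a formal negative charge. Two bonds form in each reaction, N6-C5 and N4-C8, and they join the two ends of the chain to the two carbons of the alkyne. No bond breaks as drawn. N6-N7 drops to a single bond, and the triple bond C5-C8 becomes a double bond. The one group that is changed is the substituent on N4: a methyl group in the methyl member, a phenyl ring attached through one of its carbons in the phenyl member. N4 forms one of the two new bonds, so the changed group stands directly on a reacting atom. Each product is a neutral five-membered ring of N6, N7, N4, C8 and C5, with a methyl group on N6, a methyl group on N7 and the changed group on N4.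

No lower barrier is named where the two lie within 1.0 kcal/mol; the level B3LYP-D3(BJ)/def2-SVP and the gas phase apply to every barrier here; one set of geometries, from B3LYP-D3(BJ)/def2-SVP, serves both kinds of energy, and the harmonic frequencies come from there too; for either member a barrier is the height above the separated molecules; zero-point-corrected means that the zero-point energy of the harmonic vibrations is added to the electronic energy.

In electronic energy the barrier is 14.6 kcal/mol for the methyl member and 8.3 kcal/mol for the phenyl member: the two lie 6.3 kcal/mol apart, and the phenyl member has the lower barrier.

The methyl member's barrier stands at 15.8 kcal/mol and the phenyl member's at 9.5 kcal/mol in the zero-point-corrected energy; between the two lies a gap of 6.3 kcal/mol, the phenyl member being the lower.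

The change from electronic energy to the zero-point-corrected energy moves the methyl member's barrier by +1.2 kcal/mol and the phenyl member's by +1.2 kcal/mol: taken as the phenyl member's barrier less the methyl member's, the gap is -6.3 kcal/mol before the change and after, the same to the tenth.

Taking the counted pairs of the class together, 532 pairs of 359 reactions, by size, the median move is 0.9 kcal/mol for a barrier and 0.2 kcal/mol for a gap, and eight gaps of ten move by 0.3 kcal/mol or less; among the 355 pairs with a called gap in electronic energy the order is the same in the zero-point-corrected energy for 342, the other way round for none and too close to call for 13; the count takes in this pair too.

Turning to a further pair of the class, the gap in electronic energy carries over to the zero-point-corrected energy as it is, within 0.3 kcal/mol in eight cases of ten; against a gap's 0.2 kcal/mol, a barrier's own median move is 0.9 kcal/mol: twice as much or more; none of these numbers says how accurate the harmonic treatment is.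

This pair's gap moves by 0.0 kcal/mol, within the allowance of 0.3 kcal/mol; the phenyl member has the lower barrier in electronic energy and in the zero-point-corrected energy alike: the order holds.

How often such an estimate holds was counted on some computed cases of the class; for further cases it may hold less often.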